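`C[C@@H:5]1[CH:1]=[C:6](CC#N)[CH2:3][C:7]1=[O:4]`

What sits on the atoms that react? The reactant is a five-membered ring ketone with one carbon-carbon double bond in the ring.

The carbonyl carbon C7 bears O4 and has two ring neighbours. One is C5, a stereocentre with a methyl group and one hydrogen. The other is C3, a plain methylene. C5 is joined to C1 and C3 to C6, and the ring double bond lies between C1 and C6. C1 carries one hydrogen, and C6 carries a cyanomethyl group, in which a methylene links the cyano group to the ring.

What does the reaction do to this ring? It is drawn as `C[C@@H:5]1[CH:1]=[C:6](CC#N)[CH2:3][C:7]1=[O:4]>>C/[CH:5]=[CH:1]\[C:6](CC#N)=[CH2:3].[C-:7]#[O+:4]`. Two bonds break, C5-C7 and C3-C7, and both of them end at the carbonyl carbon. C7 stays bonded to O4 and departs as carbon monoxide, drawn with a negative formal charge on C7 and a positive one on O4. The four remaining ring carbons stay linked as an open chain, C5, C1, C6, C3. In that chain C5-C1 rises to a double bond, C6-C3 rises to a double bond, and C1-C6 drops to a single bond. No bond forms between atoms that were apart in the reactant. The product is a diene with the methyl group on the terminal carbon C5, a terminal methylene at C3 and the cyanomethyl group on the inner carbon C6. As drawn, the methyl group and C6 are cis across C5-C1.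

How high is the barrier to this ring opening?

Energies are electronic, at B3LYP-D3(BJ)/def2-SVP; the barrier is counted from the minimum at the reactant end of the path; each number in a solvent rests on single points at the gas-phase geometries and is set against the gas phase; 0.5 kcal/mol or less counts as about the same. For this step the calculation finds a barrier of 56.8 kcal/mol in the gas phase. With the conductor-like model, acetonitrile raises the barrier by 2.1 kcal/mol; toluene raises it by 1.1 kcal/mol. With SMD, acetonitrile raises the barrier by 3.4 kcal/mol; toluene raises it by 2.5 kcal/mol. For toluene SMD leaves the barrier 1.4 kcal/mol above the conductor-like model's, the larger of the two gaps between the models.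

What happens to the charge on the atoms that react?

By charge is meant the IAO charge. The labelled atoms are the ring carbons C1, C3, C5, C6 and C7 and the carbonyl oxygen O4; at them C5-C7 and C3-C7 break, C5-C1 and C6-C3 rise to double bonds, C1-C6 drops to a single bond, and C7-O4 goes from the double bond of the ketone to the triple bond of carbon monoxide. At the transition state the labelled atoms bear 0.40 e less charge, signs aside, than at the reactant end of the path. Of every 100 steps computed alike whose labelled atoms bear over 0.10 e less charge, signs aside, at the transition state, acetonitrile in the conductor-like model lowers the barrier in 31, leaves it about the same in 35 and raises it in 34: this step is one of the 34 with the higher barrier; in SMD acetonitrile raises this step's barrier.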